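The question is this: in the step `C[CH:9](N)O.C[N:2]=[N+:1]=[CH-:3]>>C[NH:2]/[N:1]=[CH:3]\[C:9](C)(N)O`, which bonds change between the named atoms, and what does its barrier come to in two kinds of calculation, beside the steps classed with it? The steps classed with this one are steps that start from two molecules, taken from a public data set and computed anew; they share one pattern of bonds with it: a carbon-carbon bond forms, a hydrogen-nitrogen bond forms, a carbon-hydrogen bond breaks and a nitrogen-nitrogen double bond becomes a single bond. Of a structure only the changing bonds, and which of them have an atom in common, decide on membership; 9 non-hydrogen atoms is the largest member's size.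

The first molecule has its reacting atom at C9, a saturated carbon that bears a methyl group, an amino group, a hydroxyl group and the hydrogen H9. The second molecule is an open chain of three reacting atoms, C3, N1 and N2. Its end C3 bears one hydrogen and a formal negative charge. Its centre N1 bears a formal positive charge and has only C3 and N2 as neighbours. Its other end N2 bears a methyl group. Three bonds on the list are plain to see in the drawing: C9-H9 breaks, N2-H9 forms and C9-C3 forms. H9 passes from carbon to nitrogen, and the two molecules join into one. N2-N1 drops to a single bond. At the saddle point the reacting atoms C9, H9, N2, N1 and C3 form a ring of five atoms. In the product, which is neutral as drawn, N2 now bears the former H9 beside its methyl group, and C3 bears C9 beside its hydrogen.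

Electronic energies in the gas phase, barriers from the separated molecules; both levels on geometries from B3LYP-D3(BJ)/def2-SVP. 40.0 kcal/mol at B3LYP-D3(BJ)/def2-SVP, 45.8 kcal/mol at ωB97M-V/def2-TZVP: this step's barrier moves by +5.8 kcal/mol between the two. The 44 steps of its class computed alike show +2.3 kcal/mol in the median for that change, eight of ten between +0.8 kcal/mol and +4.4 kcal/mol: this step lies over the upper end of that span. The barrier at ωB97M-V/def2-TZVP of a next step computed alike is estimated by its barrier at B3LYP-D3(BJ)/def2-SVP with the class's median added, give or take 2.1 kcal/mol: the sum lay that near in eight of ten or more of the steps counted. Taken as it is, this step's barrier at B3LYP-D3(BJ)/def2-SVP misses the one at ωB97M-V/def2-TZVP by 5.8 kcal/mol; once the median is added the distance is 3.5 kcal/mol (the sum: 42.3 kcal/mol): outside the allowance. This step is one of the 44 steps counted.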